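`C[Si](C)(C)OC[C@:2]1([Cl:6])[N:8]=[N:7]1`

The bonds to name are C2-N8, C2-N7 and N8-N7, all three in the ring of `C[Si](C)(C)OC[C@:2]1([Cl:6])[N:8]=[N:7]1>>C[Si](C)(C)OC[C:2][Cl:6].[N:8]#[N:7]`. As drawn, from left to right, this step is a loss of dinitrogen from a diazirine to a carbene.

The reactant is a three-membered ring of one carbon and two nitrogens, and the two nitrogens are joined to each other by a double bond. C2 is the ring carbon. N7 and N8 are the ring nitrogens, and each is bonded to C2 and to the other nitrogen and to nothing else. C2 carries four bonds: those to N7 and N8, one to Cl6, and one to a methylene carbon. That methylene carbon bears an oxygen, and the oxygen bears a silicon with three methyl groups, which makes this end of the molecule a trimethylsilyl ether. The atoms of that chain carry no labels, and no bond in it changes as drawn. No atom in the drawing has a formal charge, on either side of the arrow.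

C2-N8 breaks. C2-N7 breaks. No new bond between separate atoms forms as drawn: nothing joins the reactant from outside, and one molecule gives two. N8-N7, a double bond in the ring, is the triple bond of free dinitrogen on the product side, a molecule of its own. C2 now bears two groups, Cl6 and the methylene carbon, and has no third neighbour. The line between C2 and Cl6 is a single one on both sides of the arrow.

Geometries from B3LYP-D3(BJ)/def2-SVP; on them electronic energies in the gas phase, barriers from the reactant at its lowest located minimum. Between B3LYP/def2-SVP and B3LYP-D3(BJ)/def2-SVP this step's barrier moves by -0.3 kcal/mol: from 33.2 kcal/mol to 32.9 kcal/mol. For that change the class's median is -0.3 kcal/mol over 53 steps computed alike; eight of ten lie between -0.9 kcal/mol and +0.6 kcal/mol; this step lies inside that span. A small median move, -0.3 kcal/mol: what counts on a next step of this class computed alike is the allowance, 0.9 kcal/mol around the barrier at B3LYP/def2-SVP with the median added: it held in eight of ten or more of these steps. On this step itself 33.2 kcal/mol with the median added gives 32.9 kcal/mol, 0.0 kcal/mol from the 32.9 kcal/mol at B3LYP-D3(BJ)/def2-SVP: within that allowance; taken as it is, the barrier at B3LYP/def2-SVP misses that at B3LYP-D3(BJ)/def2-SVP by 0.3 kcal/mol; this step is itself among the 53 steps counted.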